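Here is the step on the board: `C[C@H:6]1[C:1](=[O:8])[CH2:4][CH:9]=[C:3]1c1cccc([N+](=O)[O-])c1>>C/[CH:6]=[C:3](/c1cccc([N+](=O)[O-])c1)[CH:9]=[CH2:4].[C-:1]#[O+:8]`. Two bonds have to break, C6-C1 and C4-C1, and both of them end on the carbonyl carbon C1. The ketone on the left is a five-membered ring, and the carbonyl carbon leaves that ring with its oxygen. The four remaining ring carbons stay joined as an open chain. C6 carries the methyl group, and C3 carries the nitrophenyl ring. C6-C3 rises to a double bond, C9-C4 rises to a double bond, and C3-C9 drops to a single bond. C1-O8 ends as the triple bond of carbon monoxide.

The step drawn here, read from left to right, is a cheletropic loss of carbon monoxide from a cyclic ketone to a diene.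

How high is the saddle point of this step? When we say "the barrier", which number do we mean? And as we move from one kind of energy to the next, in which direction does that number go, and by how much?

Let us write our bookkeeping down before any energy goes on the board. What follows is electronic energy at ωB97M-V/def2-TZVP on geometries from B3LYP-D3(BJ)/def2-SVP in the gas phase wherever nothing else is named, with each barrier counted from the reactant at its lowest located minimum.

We begin with the bare electronic energy. The saddle point sits at a barrier of 59.7 kcal/mol in electronic energy above the reactant at its lowest located minimum at ωB97M-V/def2-TZVP//B3LYP-D3(BJ)/def2-SVP in the gas phase.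

Now we bring in the vibrations at their zero point. The same saddle point then has a barrier of 56.9 kcal/mol in electronic energy with zero-point energy above the reactant at its lowest located minimum at ωB97M-V/def2-TZVP//B3LYP-D3(BJ)/def2-SVP in the gas phase.

Thermal terms come next. Enthalpy places the saddle point at a barrier of 57.5 kcal/mol in enthalpy above the reactant at its lowest located minimum at ωB97M-V/def2-TZVP//B3LYP-D3(BJ)/def2-SVP in the gas phase. Going from electronic energy to enthalpy at B3LYP-D3(BJ)/def2-SVP in the gas phase lowers the barrier, counted from the reactant at its lowest located minimum, by 2.2 kcal/mol.

Now we write the free energy, with every low mode harmonic and with a pressure as the reference. The saddle point now carries a barrier of 56.1 kcal/mol in free energy (harmonic, 1 atm) above the reactant at its lowest located minimum at ωB97M-V/def2-TZVP//B3LYP-D3(BJ)/def2-SVP in the gas phase.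

The low modes are the next thing we touch. Treated after Grimme, they give the saddle point a barrier of 56.2 kcal/mol in free energy (low modes after Grimme, 1 atm) above the reactant at its lowest located minimum at ωB97M-V/def2-TZVP//B3LYP-D3(BJ)/def2-SVP in the gas phase. Going from electronic energy to free energy (low modes after Grimme, 1 atm) at B3LYP-D3(BJ)/def2-SVP in the gas phase lowers the barrier, counted from the reactant at its lowest located minimum, by 3.5 kcal/mol.

One choice remains on our list. The standard state of a free energy is the reference condition, a fixed pressure for a gas or a fixed concentration for a dissolved species, at which each species is counted. On the molar scale, the harmonic treatment gives a barrier of 56.1 kcal/mol in free energy (harmonic, 1 M) above the reactant at its lowest located minimum at ωB97M-V/def2-TZVP//B3LYP-D3(BJ)/def2-SVP in the gas phase. The treatment after Grimme gives, on that scale, a barrier of 56.2 kcal/mol in free energy (low modes after Grimme, 1 M) above the reactant at its lowest located minimum at ωB97M-V/def2-TZVP//B3LYP-D3(BJ)/def2-SVP in the gas phase.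

Where does the step lead, once carbon monoxide has gone?

The step has a reaction energy of 26.3 kcal/mol in electronic energy between the minima at the two ends of the path at ωB97M-V/def2-TZVP//B3LYP-D3(BJ)/def2-SVP in the gas phase.

The step has a reaction energy of 30.6 kcal/mol in electronic energy between the minima at the two ends of the path at B3LYP-D3(BJ)/def2-SVP in the gas phase.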